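Start at the allyl tail of `[c:10]1(-[c:6]2[c:11]([CH:5]=[CH2:7])cc(OC)c[cH:3]2)[cH:4]c2c(cccc2)c(=O)[n:2]1[CH2:8]C=C`, molecule A. The tail ends in a terminal alkene, and its methylene carbon sits on N2, the ring nitrogen of an isoquinolone. Walk round that ring past the carbonyl and the fused benzene ring and you reach C4, then C10. From C10 a single bond, C10-C6, runs out to a benzene ring that holds a methoxy group opposite C6 and a vinyl group on C11.

Now take `FC(c1cc(cc(C(F)(F)F)c1)C(N[CH2:16][c:17]1cnc[cH:19][c:15]1-[c:20]1[cH:21]ccc[c:13]1[F:18])=O)(F)F`, molecule B, from its benzene ring with the trifluoromethyl groups. An amide carbonyl leaves that ring, the amide nitrogen holds a methylene carbon, and that carbon sits on C17 of a pyridine. The next ring atom along is C15, and the single bond C15-C20 runs out to a fluorobenzene ring.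

In each the step is the passage of two linked aromatic rings through a common plane. At that moving part the drawings share a good deal: each bond joins a ring carbon to a ring carbon, each inner ring carries a methylene carbon on an atom next to the bond, and each outer ring holds a hydrogen on one flank. They part in what fills the remaining flank, the vinyl carbon in molecule A and the fluorine in molecule B. They part also in where the methylene sits, on a ring nitrogen in the one and on a ring carbon in the other. Energies and geometries are those of the neural network potential OrbMol v2.

Take molecule A first, and read the flanks before anything else. Around C10-C6 of molecule A, C11 bears an alkene or imine carbon, C3 bears a hydrogen, N2 bears a methylene carbon and C4 bears a hydrogen. Follow those atoms as the rings go through the plane. At the transition state N2 of molecule A faces C3 and C4 faces C11. The angle between the two ring planes of molecule A reads 12° at the transition state, against about 80° in the first minimum and about 80° in the second minimum. The torsion angle N2-C10-C6-C11 of molecule A is 162° at the saddle. Now read the contacts edge by edge. On the edge where N2 of molecule A faces C3, the closest contact at the saddle point is H8···H3 at 1.86 Å. Where C4 of molecule A passes C11, the nearest approach is H4···H5 at 1.96 Å. At the saddle point C10-C6 of molecule A comes to 1.51 Å; it is 1.49 Å in the first minimum and 1.49 Å in the second minimum. The group joined through C11-C5 of molecule A turns as well. Gas-phase electronic energy is meant, counted from the first minimum. The climb over the top gives a 22.8 kcal/mol barrier for molecule A. A single starting conformer stands behind each barrier. The end minus the start of molecule A is 0.9 kcal/mol, too little to call one the lower. The potential imitates ωB97M-V/def2-TZVPD.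

Molecule B gets the same reading, flank by flank. Of the four atoms beside the axis of molecule B, C19 bears a hydrogen, C17 bears a methylene carbon, C21 bears a hydrogen and C13 bears a fluorine. At the saddle point C17 of molecule B faces C21 and C19 faces C13. The twist about C15-C20 of molecule B goes from about 65° in the first minimum to 3° in the transition structure and to about 60° in the second minimum. At the transition state the torsion C17-C15-C20-C13 of molecule B comes to -177°. The contacts come in the same order. On the edge where C17 of molecule B faces C21, the closest contact at the transition state is H16···H21 at 1.79 Å. Where C19 of molecule B passes C13, the nearest approach is H19···F18 at 1.95 Å. C15-C20 of molecule B moves from 1.49 Å through 1.51 Å in the transition structure to 1.49 Å. The same climb gives a barrier of 12.9 kcal/mol for molecule B. One saddle point was found for each molecule, and more may exist. The end minus the start of molecule B comes to 0.2 kcal/mol, and the two count as level. From molecule B to molecule A the barrier goes up by 9.9 kcal/mol. Keep the allyl tail, the methoxy group and the amide in view as well. These molecules differ in more than the groups beside the axis.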